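A methoxy group stands on the outer ketene carbon of each partner in `CO[CH:8]=[C:7]=O.COC(C)=[C:5]=[O:4]>>CO/C(C)=[C:5]1\[C@@H:8](OC)[C:7](=O)[O:4]1`. In `CO[CH:8]=[C:7]=O` that outer carbon is C8, which also bears one hydrogen and is doubly bonded to the central carbon C7; C7 carries a terminal oxygen of its own. In `COC(C)=[C:5]=[O:4]` the outer carbon has no label: it bears a methyl group beside the methoxy group and is doubly bonded to the central carbon C5, whose terminal oxygen is O4. The step drawn here, read from left to right, is a [2+2] cycloaddition of two ketenes to a 4-alkylidene beta-lactone (the diketene type).

Which atoms of the two molecules meet? C8 is the outer carbon of one ketene and C5 the central carbon of the other; C8-C5 forms between them. C7 is the central carbon of that same first partner and O4 the oxygen of the other; C7-O4 forms between them. Two bonds form in the step.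

What becomes of the double bonds at these atoms? C8-C7 drops to a single bond. C5-O4 drops to a single bond. The double bond from C5 to the unlabelled carbon stays as drawn, and the terminal oxygen on C7 stays doubly bonded.

What is new in `CO/C(C)=[C:5]1/[O:4][C:7](=O)[C@@H:8]1OC`? A four-membered ring of C5, C8, C7 and O4 now stands, with C7 as its lactone carbonyl carbon. C8 is a stereocentre, bearing its hydrogen and methoxy group as a ring atom. C5 bears the exocyclic double bond to the carbon with the methyl and methoxy groups.

Geometries from B3LYP-D3(BJ)/def2-SVP; on them electronic energies in the gas phase, barriers from the separated molecules. 8.9 kcal/mol at M06-2X/def2-TZVP, 8.4 kcal/mol at ωB97M-V/def2-TZVP: this step's barrier moves by -0.5 kcal/mol between the two. Eight of ten of the 266 steps of its class computed alike show a move between -1.8 kcal/mol and -0.3 kcal/mol, with a median of -0.9 kcal/mol: this step lies inside that span. The barrier at M06-2X/def2-TZVP with the class's median added came within 0.9 kcal/mol of the barrier at ωB97M-V/def2-TZVP in eight of ten or more of these steps: allow for as much on a next step of the class. Held against this step: the sum, 8.0 kcal/mol, lies 0.4 kcal/mol from the barrier at ωB97M-V/def2-TZVP, 8.4 kcal/mol: inside the allowance.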